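Let us begin with what the forecaster saw. It saw the structures, the bonds that change, the level and the medium. It saw none of the calculation's numbers. We put the step on the board just as it stood on that page: `N#CC/[CH:6]=[CH:9]/[CH2:2][O:1][C:8](C(F)(F)F)=[NH:5]>>N#CC[C@H:6]([CH:9]=[CH2:2])[NH:5][C:8](C(F)(F)F)=[O:1]`

The step drawn here, read from left to right, is a [3,3]-sigmatropic rearrangement of an allylic imidate to an amide (the Overman type).

Let us read the left-hand side slowly. O1 links C2 to C8, C8 carries the trifluoromethyl group and a double bond to N5, and C6 and C9 share the alkene, with the cyanomethyl group on C6. Across the arrow, N5-C6 forms and O1-C2 breaks. In the drawn product, C2-C9 rises to a double bond and C9-C6 drops to a single bond. C8-O1 rises to a double bond and N5-C8 drops to a single bond. Six atoms make up the ring of reacting atoms: O1, C2, C9, C6, N5 and C8.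

Now we stand where the forecaster stood. The forecaster reasoned that a carbon-oxygen double bond would replace a weaker carbon-nitrogen double bond, and that the step would run strongly downhill. It judged that shifts of this kind should stay fairly synchronous, and that the transition state should be central. The forecaster reasoned that the trifluoromethyl group on C8 would make N5 less nucleophilic and O1-C2 easier to break, and that these two effects should roughly offset. It concluded that neither effect should move the barrier much. The forecaster expected O1-C2 to be clearly stretched at the transition state. It expected N5-C6 to be a little longer, because C6 should take up the new bond with some delay.

Now we open the calculation and go through it in order. The path has a single stage, and its saddle point is a chair with a single imaginary frequency of 415i cm-1.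

We start with the bond that forms. The drawn product ends with an N5-C6 distance of 1.47 Å at the product end of the path, and the optimised saddle point has an N5-C6 distance of 2.18 Å at the transition state. The forecast of 2.15 Å for N5-C6 turned out 0.03 Å too short, which counts as a hit.

Let us turn to the bond that breaks. The reactant starts with an O1-C2 distance of 1.44 Å at the reactant end of the path, and the saddle point stands at an O1-C2 distance of 1.98 Å at the transition state. The forecast of 2.05 Å for O1-C2 turned out 0.07 Å too long, which counts as a hit. In the motion across the saddle, N5-C6 makes up 45% of the stretching of the two forming and breaking bonds in the imaginary mode, and O1-C2 makes up 55% of the stretching of the two forming and breaking bonds in the imaginary mode.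

Bond orders come next, and by bond order is meant the Wiberg bond order in the IAO basis, by charge the IAO charge, at B3LYP-D3(BJ)/def2-SVP. How far has each bond come? The two drawn changes show a bond order of 0.30 for N5-C6 at the transition state and a bond order of 0.37 for O1-C2. Around the carbon side of the ring we write down a bond order of 1.43 for C2-C9 and a bond order of 1.48 for C9-C6. Around the imidate side we write down a bond order of 1.39 for C8-O1 and a bond order of 1.54 for N5-C8. Now the progress itself: N5-C6 has made 31% of its change in bond order, and O1-C2 has made 59% of its change in bond order. The two forming and breaking bonds have made 45% of their change in bond order on average. The blind forecast that the transition state would be central holds: this is a central transition state.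

We can also put two heteroatoms on the board, each at both points. For oxygen the calculation has -0.32 e on O1 at the reactant end of the path and -0.42 e on O1 at the transition state. For nitrogen it has -0.48 e on N5 at the reactant end of the path and -0.46 e on N5 at the transition state.

That leaves the energies, and unless the sentence names something else, read every energy as enthalpy at ωB97M-V/def2-TZVP on geometries from B3LYP-D3(BJ)/def2-SVP in the gas phase and every barrier as measured from the minimum at the reactant end of the path. Across the whole step the calculation arrives at a reaction energy of -15.5 kcal/mol at ωB97M-V/def2-TZVP//B3LYP-D3(BJ)/def2-SVP in the gas phase, in enthalpy, between the minima at the two ends of the path. For the climb to the saddle point we write down a barrier of 35.3 kcal/mol at ωB97M-V/def2-TZVP//B3LYP-D3(BJ)/def2-SVP in the gas phase, in enthalpy, above the minimum at the reactant end of the path. The blind forecast of 28.0 kcal/mol for the barrier in enthalpy above the minimum at the reactant end of the path at ωB97M-V/def2-TZVP//B3LYP-D3(BJ)/def2-SVP in the gas phase turned out 7.3 kcal/mol too low.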